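The bonds at stake in `O=[N+]([O-])c1ccc(/[CH:5]=[CH:3]\[CH2:6][SiH3:8])cc1>>O=[N+]([O-])c1ccc([C@@H:5]([CH:3]=[CH2:6])[SiH3:8])cc1` are Si8-C5, which forms, and Si8-C6, which breaks. In the same step C3-C5 drops to a single bond and C6-C3 rises to a double bond, so the alkene moves from the carbon attached to the ring to the end of the chain. C5 carries the para-nitrophenyl ring on both sides of the arrow. C6 is a methylene carbon bearing silicon on the left and the terminal alkene carbon on the right. As drawn, from left to right, this step is a 1,3-silyl shift of an allylsilane.

How high does the saddle point between these two structures stand? How does that height move from one kind of energy to the next? From which minimum is it counted? Unless something else is named, an energy here is an electronic energy at ωB97M-V/def2-TZVP on geometries from B3LYP-D3(BJ)/def2-SVP in the gas phase, and a barrier is counted from the reactant at its lowest located minimum. For this saddle point the calculation gives a barrier in electronic energy above the reactant at its lowest located minimum at ωB97M-V/def2-TZVP//B3LYP-D3(BJ)/def2-SVP in the gas phase that comes to 47.5 kcal/mol.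

Zero-point energy comes next, with a barrier in electronic energy with zero-point energy above the reactant at its lowest located minimum at ωB97M-V/def2-TZVP//B3LYP-D3(BJ)/def2-SVP in the gas phase that comes to 46.4 kcal/mol. Seen as a shift, going from electronic energy to electronic energy with zero-point energy at B3LYP-D3(BJ)/def2-SVP in the gas phase lowers the barrier, counted from the reactant at its lowest located minimum, by 1.1 kcal/mol. Enthalpy is the next kind, and here the computed climb is a barrier in enthalpy above the reactant at its lowest located minimum at ωB97M-V/def2-TZVP//B3LYP-D3(BJ)/def2-SVP in the gas phase that comes to 46.1 kcal/mol. As a shift again, going from electronic energy to enthalpy at B3LYP-D3(BJ)/def2-SVP in the gas phase lowers the barrier, counted from the reactant at its lowest located minimum, by 1.4 kcal/mol. The free energy follows, with a barrier in free energy (harmonic, 1 atm) above the reactant at its lowest located minimum at ωB97M-V/def2-TZVP//B3LYP-D3(BJ)/def2-SVP in the gas phase that comes to 47.3 kcal/mol. Expressed as a shift, going from electronic energy to free energy (harmonic, 1 atm) at B3LYP-D3(BJ)/def2-SVP in the gas phase moves the barrier, counted from the reactant at its lowest located minimum, by 0.2 kcal/mol, which counts as about the same. A separate treatment of the low modes yields a barrier in free energy (low modes after Grimme, 1 atm) above the reactant at its lowest located minimum at ωB97M-V/def2-TZVP//B3LYP-D3(BJ)/def2-SVP in the gas phase that comes to 47.1 kcal/mol.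

The standard state of a free energy fixes the reference condition of each species, a pressure for a gas and a concentration for a dissolved species. On the concentration scale, the calculation arrives at a barrier in free energy (harmonic, 1 M) above the reactant at its lowest located minimum at ωB97M-V/def2-TZVP//B3LYP-D3(BJ)/def2-SVP in the gas phase that comes to 47.3 kcal/mol. Under that standard state, the treatment of the low modes gives a barrier in free energy (low modes after Grimme, 1 M) above the reactant at its lowest located minimum at ωB97M-V/def2-TZVP//B3LYP-D3(BJ)/def2-SVP in the gas phase that comes to 47.1 kcal/mol.

One molecule enters the step, so no pair of partners comes into the count. All the values so far start from the reactant at its lowest located minimum. The path itself begins at the minimum at its reactant end, and that point serves as a second zero. Counted from there, the calculation yields a barrier in electronic energy above the minimum at the reactant end of the path at ωB97M-V/def2-TZVP//B3LYP-D3(BJ)/def2-SVP in the gas phase that comes to 46.7 kcal/mol.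

Where does the step lead? On the right of the arrow, Si8 is bonded to C5, which also carries the ring and the vinyl group. The step has a reaction energy in electronic energy between the minima at the two ends of the path at B3LYP-D3(BJ)/def2-SVP in the gas phase that comes to 4.1 kcal/mol. The step also has a reaction energy in electronic energy between the minima at the two ends of the path at ωB97M-V/def2-TZVP//B3LYP-D3(BJ)/def2-SVP in the gas phase that comes to 2.8 kcal/mol.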